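`CCOC(=O)[CH-:4][S@+:8](C)[CH2:1][CH:7]=[CH2:9]`

C4 carries the ethyl ester group and one hydrogen, and it bears a formal negative charge. Its neighbour S8 bears a formal positive charge and holds three carbons: C4, a methyl group and C1. C1 is the methylene end of an allyl group, joined through C7 to the terminal carbon C9, and the double bond of that group lies between C7 and C9. Counted from C4 through S8, C1 and C7 to C9, these atoms make a chain of five, and the ester-bearing carbon stands at one end with the terminal alkene carbon at the other.

Which atoms are bonded to which across the arrow? The reaction as drawn is `CCOC(=O)[CH-:4][S@+:8](C)[CH2:1][CH:7]=[CH2:9]>>CCOC(=O)[C@@H:4]([CH2:9][CH:7]=[CH2:1])[S:8]C`. C4 stays bonded to S8 and to the ester group, and C9 is its new neighbour. The methyl group stays on S8, and the ethyl ester group stays whole.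

Which bonds change? The new bond C9-C4 forms, and C1-S8 breaks. C7-C1 rises to a double bond, and C9-C7 drops to a single bond. One bond forms, one breaks, and two change their order within the allyl unit. That unit is now attached to C4 through C9, and C1 has become the terminal methylene carbon.

What becomes of the drawn charges and the stereocentre? The product bears no formal charge, and S8 is a neutral sulfur holding the methyl group and C4. The reactant is drawn with its stereocentre at S8, and the product is drawn with its stereocentre at C4. All of this happens in one step, with one saddle point between the two minima.

How high is the barrier of this step?

No structure was relaxed in a solvent: each number there rests on single points at the gas-phase geometries and is set against the gas phase; energies are electronic, at B3LYP-D3(BJ)/def2-SVP, the barrier counted from the minimum at the reactant end of the path; 0.5 kcal/mol or less counts as about the same. For this step the calculation gives a barrier of 8.0 kcal/mol in the gas phase. Acetonitrile raises the barrier by 2.0 kcal/mol in the conductor-like model and raises it by 1.4 kcal/mol in SMD. Toluene raises the barrier by 1.0 kcal/mol in the conductor-like model and raises it by 0.2 kcal/mol in SMD: the second counts as about the same as in the gas phase. In the conductor-like model the barrier comes out 1.0 kcal/mol higher in acetonitrile than in toluene.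

The charges are IAO charges. The labelled atoms are C4, S8, C1, C7 and C9, the chain of five from the ester-bearing carbon through sulfur to the terminal alkene carbon, and at them C9-C4 forms, C1-S8 breaks, C7-C1 rises to a double bond and C9-C7 drops to a single bond. Signs aside, the labelled atoms bear 0.44 e less charge at the transition state than at the reactant end of the path. Take 100 steps computed alike whose labelled atoms bear over 0.10 e less charge, signs aside, at the transition state: acetonitrile in the conductor-like model lowers the barrier in 31 of them, leaves it about the same in 37 and raises it in 32; this step is among the 32 with the higher barrier; in SMD acetonitrile raises this step's barrier. With the geometries unchanged, a better level, ωB97M-V/def2-TZVP, gives this step a gas-phase barrier of 17.6 kcal/mol.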